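I have the step in front of me: `C[N:3]=[N+:5]=[N-:7].N#Cc1cccc([C:6]#[CH:9])c1>>C[n:3]1[n:5][n:7][cH:9][c:6]1-c1cccc(C#N)c1`. I start with the groups on the reacting atoms. A methyl group sits on N3, at one end of the nitrogen chain. N5 stands in the middle and carries the formal positive charge. N7 stands at the other end, carries the formal negative charge and bears no group at all. On the alkyne, C6 carries the aryl ring, and the cyano group sits meta to the alkyne on that ring. C9 carries only a hydrogen. Partner A is `C[N:3]=[N+:5]=[N-:7]`, which bears N3, N5 and N7, and partner B is `[CH:9]#[C:6]c1cccc(C#N)c1`, which bears C6 and C9.

Now the bonds. Two bonds form, N3-C6 and N7-C9. The drawn product holds a five-membered ring of three nitrogens and two carbons. The step drawn here, read from left to right, is a 1,3-dipolar cycloaddition of an azide to an alkyne.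

I take the forecaster's reasoning next. The forecaster reasoned that the barrier would be mostly the cost of bending both linear partners toward the ring. It argued that the cyano group would act only through induction. The forecaster guessed a figure for the barrier on those grounds of bending. It expected N7 to be the more reactive end of the azide. It also expected C9 to be the more accessible end of the alkyne. The forecaster concluded that N7-C9 should be further along than N3-C6 at the transition state. It reasoned that a weaker coefficient at the substituted nitrogen would hold N3-C6 back. The forecaster guessed a length for each forming bond, and it guessed N3-C6 to be the longer one.

Now I go to the saddle point. The path runs in one stage. The optimised structure has 2.23 Å for N3-C6 and 2.12 Å for N7-C9 at the transition state. I check each length in turn. For N3-C6: the forecast of 2.30 Å for N3-C6 came out 0.07 Å too long, which counts as a hit. The forecast of 2.15 Å for N7-C9 came out 0.03 Å too long, which counts as a hit.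

How far has each bond come? The bond orders are of Wiberg's kind, in the IAO basis and the charges are IAO charges, at B3LYP-D3(BJ)/def2-SVP. N3-C6 has covered 20% of the way to its product bond order at the transition state, and N7-C9 has covered 24% of the way to its product bond order. Now the pair of ring bonds: the blind forecast that N7-C9 would be further along than N3-C6 at the transition state does not hold: at the transition state, N7-C9 and N3-C6 are about equally far along. On average the two forming bonds stand at 22% of their change in bond order at the transition state. The saddle point is early. I also check the bonds that give up order along the path. The computed structure has an N5-N7 bond order of 2.10 at the transition state and a C6-C9 bond order of 2.49.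

How high is the climb? The level is ωB97M-V/def2-TZVP//B3LYP-D3(BJ)/def2-SVP in the gas phase and the energies are given in electronic energy, unless something else is named; a barrier is counted from the separated molecules. The calculation arrives at a barrier of 18.7 kcal/mol in electronic energy above the separated molecules at ωB97M-V/def2-TZVP//B3LYP-D3(BJ)/def2-SVP in the gas phase. The blind forecast of 19.5 kcal/mol for the barrier in electronic energy above the separated molecules at ωB97M-V/def2-TZVP//B3LYP-D3(BJ)/def2-SVP in the gas phase came out 0.8 kcal/mol too high, which counts as a hit.

What does it cost to bend each partner into shape? The electronic distortion energy of partner A at B3LYP-D3(BJ)/def2-SVP in the gas phase, 18.5 kcal/mol, is larger than that of partner B, 8.6 kcal/mol. I want the whole balance next. The 18.5 kcal/mol of electronic energy to distort partner A, the 8.6 kcal/mol of electronic energy to distort partner B and the electronic interaction energy of -14.0 kcal/mol between them add up to the barrier of 13.1 kcal/mol in electronic energy above the separated molecules at B3LYP-D3(BJ)/def2-SVP in the gas phase.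

Where does the step end? The ring is closed there, and the calculation has N3-C6 at 1.37 Å at the product end of the path and N7-C9 at 1.36 Å. I commit to the last number, a reaction energy of -74.2 kcal/mol in electronic energy between the separate, relaxed molecules of the two sides at ωB97M-V/def2-TZVP//B3LYP-D3(BJ)/def2-SVP in the gas phase.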